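Question: for the ring closure of `N=C=C/C=C\C=C\O` to `[H]/N=C1\C=CC=CC1O`, how high is the barrier, how long is the forming bond at the transition state, and where on the path does that transition state lie?

The forecaster could see the two drawn structures, the list of bonds that change, and the method to be used; it could see no energy, no distance and no bond order. What the structures show is this. The labelled reactant `N=[C:1]=[CH:2]/[CH:8]=[CH:9]\[CH:4]=[CH:7]\O` is an open chain of six carbon atoms that runs C1, C2, C8, C9, C4, C7. C1 is the carbon of the cumulated unit that also carries the nitrogen, and C7 carries the hydroxyl group. In the product C7 is joined to C1, so a ring of six atoms closes, with the nitrogen outside the ring on C1 and the hydroxyl group still on C7. C7-C1 forms as the only new bond. Nothing breaks outright. The three double bonds of the chain become single, and C2-C8 and C4-C9 become double.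

The forecaster reasoned that this is a thermal ring closure of six electrons. It thought that the cumulated end should make the closure easier than that of a plain triene. In the forecaster's view C1 could be attacked without the cost of distorting a whole double bond beforehand. It argued that the new imine outside the ring would pay back a part of the cost early on the path. The forecaster mistakenly thought that the hydroxyl group on C7 would push electron density toward that end of the chain, though such a donor enriches C4 rather than C7, and on that premise it expected the bond formation to be polarised toward C1. It assumed that the chain as drawn would need no costly change of shape for its ends to meet. On the barrier, the forecaster reasoned that these effects should bring it clearly below that of a plain triene closure. On the forming bond, the forecaster pictured a contact that would be long for a bond yet already bonding. The forecaster judged that this distance should lie midway between the open chain's separation and the final single bond, so it concluded that the transition state would be central.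

Now the calculation, beginning with geometry. The transition state is a ring of six reacting atoms, and it shows a single imaginary frequency of 579i cm-1. As for the course of the closure, the path runs in one stage. For the new bond the calculation gives a C7-C1 distance of 2.18 Å at the transition state, against a C7-C1 distance of 1.52 Å at the product end of the path. On this length: the blind forecast of 2.20 Å for C7-C1 at the transition state is 0.02 Å longer than the calculated value and counts as a hit.

The next question is the height of the climb. A word on conventions belongs here: energies are given in electronic energy at ωB97M-V/def2-TZVP//B3LYP-D3(BJ)/def2-SVP in the gas phase, unless something else is named, and a barrier is counted from the minimum at the reactant end of the path. The calculation gives a 17.5 kcal/mol barrier in electronic energy above the minimum at the reactant end of the path at ωB97M-V/def2-TZVP//B3LYP-D3(BJ)/def2-SVP in the gas phase. On this height: the blind forecast of 21.0 kcal/mol for the barrier in electronic energy above the minimum at the reactant end of the path at ωB97M-V/def2-TZVP//B3LYP-D3(BJ)/def2-SVP in the gas phase lies 3.5 kcal/mol over the calculated value. For the closure as a whole the calculation gives a reaction energy of -31.9 kcal/mol in electronic energy between the minima at the two ends of the path at ωB97M-V/def2-TZVP//B3LYP-D3(BJ)/def2-SVP in the gas phase.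

What remains is the place of the transition state on the path, and bond orders speak to that. In what comes next, the bond orders are of Wiberg's kind, in the IAO basis and the charges are IAO charges, at B3LYP-D3(BJ)/def2-SVP. For the new bond the calculation gives a bond order of 0.32 for C7-C1 at the transition state, and C7-C1 stands at 32% of its change in bond order. For three further bonds of the chain the calculation gives a bond order of 1.43 for C7-C4, a bond order of 1.48 for C9-C8 and a bond order of 1.46 for C1-C2. For the remaining two it gives a bond order of 1.36 for C4-C9 and a bond order of 1.35 for C2-C8. On the position of the transition state: the blind forecast that the transition state would be central does not hold: this is an early transition state.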